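The dimethoxymethyl member: `COC(OC)/[C:1](=[N:3]\C)[O:2][c:4]1ccccc1>>COC(OC)[C:1]([N:3](C)[c:4]1ccccc1)=[O:2]`. The cyanomethyl member: `C/[N:3]=[C:1](\CC#N)[O:2][c:4]1ccccc1>>C[N:3]([C:1](CC#N)=[O:2])[c:4]1ccccc1`. As drawn, from left to right, either reaction is a Chapman rearrangement.

Both members share one reacting frame: a carbon, C1, joined by a double bond to N3, which carries a methyl group, and by a single bond to O2, which carries a phenyl ring through the ring carbon C4. In the reaction as drawn, the phenyl ring passes from oxygen to nitrogen. C4-N3 forms and C4-O2 breaks, in both members alike. In the same step, O2-C1 rises to a double bond and C1-N3 drops to a single bond.

The one group that differs stands on C1, as its third substituent. In the dimethoxymethyl member it is a carbon bearing one hydrogen and two methoxy groups; in the cyanomethyl member it is a methylene carbon bearing a cyano group. C1 is an end of neither the bond that forms nor the bond that breaks. It is the neighbour of O2 and N3, the two atoms between which C4 changes partner, and C4 lies further off from the group. Each product is an amide: C1 is a carbonyl carbon, double-bonded to O2 and single-bonded to N3, and N3 carries the methyl group and the phenyl ring. The group on C1 stands in each product as it stood in the reactant.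

Every barrier below is an electronic energy at B3LYP-D3(BJ)/def2-SVP; both members' barriers are counted from the reactant at its lowest located minimum; the energies in both media rest on the geometries optimised in the gas phase; which barrier is the lower is said only for gaps over 1.0 kcal/mol. In the gas phase the calculation gives 41.1 kcal/mol for the dimethoxymethyl member and 42.5 kcal/mol for the cyanomethyl member; the dimethoxymethyl member's is the lower by 1.4 kcal/mol. For the dimethoxymethyl member the barrier in a conductor-like polarizable continuum model of toluene is 40.3 kcal/mol, for the cyanomethyl member it is 41.9 kcal/mol: the dimethoxymethyl member has the lower one, by 1.6 kcal/mol. From the gas phase to the conductor-like model of toluene the dimethoxymethyl member's barrier moves by -0.8 kcal/mol and the cyanomethyl member's by -0.6 kcal/mol; taken as the cyanomethyl member's barrier less the dimethoxymethyl member's, the gap is +1.4 kcal/mol in the gas phase and +1.6 kcal/mol in the conductor-like model of toluene, a move of 0.2 kcal/mol. Among 178 counted pairs that 132 reactions of the class form, the same change of medium moves a barrier by 1.1 kcal/mol in the median and a pair's gap by 0.4 kcal/mol, sizes without sign; eight of ten gaps move by 0.8 kcal/mol or less; of the 99 pairs whose gap is called in the gas phase, the order is kept in the conductor-like model of toluene by 85, turned round by none and too close to call for 14; this pair is one of those counted. When a further pair of the class is taken up, what the gap is in the gas phase serves as the estimate in the conductor-like model of toluene, and 0.8 kcal/mol is what eight of ten keep within; the barriers themselves move at least twice as far: 1.1 kcal/mol in the median against 0.4 kcal/mol; how true the continuum model is lies outside these numbers. Worked on this pair: a move of 0.2 kcal/mol, within the 0.8 kcal/mol that eight of ten keep; the pair's order holds: the dimethoxymethyl member has the lower barrier in the gas phase and in the conductor-like model of toluene.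

How often such an estimate holds was counted on some computed cases of the class; for further cases it may hold less often.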